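`C[C:9]1=[CH:2][CH2:10][S:7](=O)(=O)[CH2:1][CH:3]=[C:5]1C#N>>C/[C:9]([CH:2]=[CH2:10])=[C:5](\C#N)[CH:3]=[CH2:1].O=[S:7]=O`

`C[C:9]1=[CH:2][CH2:10][S:7](=O)(=O)[CH2:1][CH:3]=[C:5]1C(F)F>>C/[C:9]([CH:2]=[CH2:10])=[C:5](\C(F)F)[CH:3]=[CH2:1].O=[S:7]=O`

Read from left to right, both reactions drawn here are of one class: each is a cheletropic loss of sulfur dioxide from a 2,7-dihydrothiepine 1,1-dioxide to a hexa-1,3,5-triene whose middle double bond is cis along the chain.

Both reactions share one ring skeleton and one set of bond changes. The cyano member and the difluoromethyl member each start from a seven-membered ring that holds one sulfur atom with two oxygens on it. Going round the ring, S7 is joined to the methylene carbon C1, then come C3, C5, C9, C2 and the second methylene carbon C10, which closes back on S7. A methyl group stands on C9. The ring double bonds lie between C5 and C3 and between C2 and C9. In both members, C10-S7 and C1-S7 break, and no bond forms between atoms that were apart. The carbon chain then rearranges its double bonds: C10-C2, C9-C5 and C3-C1 each rises to a double bond, while C2-C9 and C5-C3 each drops to a single bond. The one change is the group on C5: the cyano member carries a cyano group there, and the difluoromethyl member a difluoromethyl group. C5 is on neither breaking bond; it stands one atom away from C1, with C3 between them. Each reaction gives sulfur dioxide and an open chain of six carbons, running C10, C2, C9, C5, C3, C1, with the methyl group still on C9 and the changed group still on C5.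

Both levels use one set of geometries, optimised at B3LYP-D3(BJ)/def2-SVP; electronic energy and the gas phase apply to every barrier here; a gap is called only where it is larger than 1.0 kcal/mol; for either member a barrier is the height above the reactant at its lowest located minimum. The barriers at B3LYP-D3(BJ)/def2-SVP are 21.3 kcal/mol for the cyano member and 23.5 kcal/mol for the difluoromethyl member: the two lie 2.2 kcal/mol apart, and the cyano member has the lower barrier. At B3LYP-D3(BJ)/def2-TZVP, the cyano member has a barrier of 26.1 kcal/mol and the difluoromethyl member one of 28.4 kcal/mol; the cyano member's is the lower by 2.3 kcal/mol. From B3LYP-D3(BJ)/def2-SVP to B3LYP-D3(BJ)/def2-TZVP the cyano member's barrier moves by +4.8 kcal/mol and the difluoromethyl member's by +4.9 kcal/mol; with its sign, as the difluoromethyl member's barrier less the cyano member's, the gap reads +2.2 kcal/mol and then +2.3 kcal/mol: a move of 0.1 kcal/mol. With 128 pairs of 92 reactions of this class counted, the sizes of the moves have these medians: 4.9 kcal/mol for a barrier, 0.2 kcal/mol for a gap; for eight of ten gaps the move is 0.6 kcal/mol or less; counted over the 67 pairs whose gap is called at B3LYP-D3(BJ)/def2-SVP: the same order at B3LYP-D3(BJ)/def2-TZVP in 60, the other order in none, too close to call in 7; the count takes in this pair too. Should a further pair of this class come up, the gap at B3LYP-D3(BJ)/def2-TZVP is usually found within 0.6 kcal/mol of the gap at B3LYP-D3(BJ)/def2-SVP; a single barrier is another matter: its median move, 4.9 kcal/mol, is at least twice the gap's, 0.2 kcal/mol; none of these numbers says how accurate either level is. This pair's gap moves by 0.1 kcal/mol, within the allowance of 0.6 kcal/mol; the order of the two holds, with the cyano member the lower at B3LYP-D3(BJ)/def2-SVP as at B3LYP-D3(BJ)/def2-TZVP.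

How often such an estimate holds was counted on some computed cases of the class; for further cases it may hold less often.

B3LYP-D3(BJ)/def2-TZVP puts the barriers too low: on the same geometries ωB97M-V/def2-TZVP gives 37.7 kcal/mol for the cyano member and 40.3 kcal/mol for the difluoromethyl member.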